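In the diene `[CH2:9]=[CH:5][C:6](=[CH2:2])F` a fluorine sits on the inner carbon C6, which lies between the methylene end C2 and the carbon C5; C5 carries the other methylene end, C9. In the quinone `O=C1C=CC(=O)[C:7](F)=[CH:3]1` the reacting double bond C3-C7 lies between two carbonyl groups, with a fluorine on C7 and a hydrogen on C3. The product `O=C1C=CC(=O)[C@:7]2(F)[CH2:2][C:6](F)=[CH:5][CH2:9][C@H:3]12` has two fused six-membered rings. C9-C3 forms and C2-C7 forms, C5-C6 rises to a double bond, and C9-C5, C6-C2 and C3-C7 each drop to a single bond. The reacting atoms form a ring of six atoms at the endo transition state.

The forecaster reasoned that the two carbonyl groups and the fluorine on C7 pull electron density out of the quinone double bond, and it reasoned that this should ease the addition. It expected a cost as well, because C7 would end up with four substituents and the lone pairs of its fluorine would repel the incoming diene. For the reaction energy the forecaster argued that trading two pi bonds for two sigma bonds should release energy, and that fluorine would be better placed on a saturated carbon.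

A word on conventions comes next: energies are given in electronic energy at ωB97M-V/def2-TZVP//B3LYP-D3(BJ)/def2-SVP in the gas phase, unless something else is named, and a barrier is counted from the separated molecules. For the saddle point the calculation finds a barrier of 16.5 kcal/mol in electronic energy above the separated molecules at ωB97M-V/def2-TZVP//B3LYP-D3(BJ)/def2-SVP in the gas phase. On the height of the climb, the blind forecast of 19.0 kcal/mol for the barrier in electronic energy above the separated molecules at ωB97M-V/def2-TZVP//B3LYP-D3(BJ)/def2-SVP in the gas phase lies 2.5 kcal/mol over the calculated value. The two sides of the equation are separated by a -45.5 kcal/mol reaction energy in electronic energy between the separate, relaxed molecules of the two sides at ωB97M-V/def2-TZVP//B3LYP-D3(BJ)/def2-SVP in the gas phase. The blind forecast of -35.0 kcal/mol for the reaction energy in electronic energy between the separate, relaxed molecules of the two sides at ωB97M-V/def2-TZVP//B3LYP-D3(BJ)/def2-SVP in the gas phase lies 10.5 kcal/mol over the calculated value.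

The starting point of the count can be moved. The two partners form a complex on their way, and the same saddle point then stands at a barrier of 20.0 kcal/mol in electronic energy above the complex of the two partners at ωB97M-V/def2-TZVP//B3LYP-D3(BJ)/def2-SVP in the gas phase.

The level can be changed while the geometries stay as they are: the barrier in electronic energy above the separated molecules in the gas phase, always with the saddle point and the minima on both sides as optimised at B3LYP-D3(BJ)/def2-SVP, comes to 10.0 kcal/mol at B3LYP-D3(BJ)/def2-SVP, 13.3 kcal/mol at M06-2X/6-311+G(d,p), 15.6 kcal/mol at ωB97X-D/6-311+G(d,p), 17.9 kcal/mol at ωB97X-D/def2-TZVP and 16.5 kcal/mol at ωB97M-V/def2-TZVP. Against the geometry's own level, going from B3LYP-D3(BJ)/def2-SVP to M06-2X/6-311+G(d,p)//B3LYP-D3(BJ)/def2-SVP, in electronic energy in the gas phase, raises the barrier, counted from the separated molecules, by 3.3 kcal/mol. With another functional, going from B3LYP-D3(BJ)/def2-SVP to ωB97X-D/6-311+G(d,p)//B3LYP-D3(BJ)/def2-SVP, in electronic energy in the gas phase, raises the barrier, counted from the separated molecules, by 5.6 kcal/mol, and going from B3LYP-D3(BJ)/def2-SVP to ωB97X-D/def2-TZVP//B3LYP-D3(BJ)/def2-SVP, in electronic energy in the gas phase, raises the barrier, counted from the separated molecules, by 7.9 kcal/mol.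

The medium is the remaining variable. For acetonitrile, going from the gas phase to the SMD (solvation model based on density) continuum model of acetonitrile at B3LYP-D3(BJ)/def2-SVP, in electronic energy, lowers the barrier, counted from the separated molecules, by 1.3 kcal/mol. For toluene, going from the gas phase to the SMD (solvation model based on density) continuum model of toluene at B3LYP-D3(BJ)/def2-SVP, in electronic energy, moves the barrier, counted from the separated molecules, by 0.2 kcal/mol, which counts as about the same.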